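What can be said before any energy is known? Start with the groups. In `CC(C)(C)[C:6]#[N+:7][N-:1]C` the three reacting atoms run C6, N7, N1: C6 carries a tert-butyl group, N1 carries a methyl group and a formal negative charge, and N7 carries a formal positive charge. In `C[Se][CH:5]=[CH2:9]` the double bond joins C5 and C9: C5 carries the methylseleno group and one hydrogen, and C9 is a bare methylene end.

Each end of the one molecule has to find an end of the other, and there are two ways to do that. Which atoms meet? One way, drawn as `CC(C)(C)[C:6]#[N+:7][N-:1]C.C[Se][CH:5]=[CH2:9]>>C[Se][C@@H:5]1[N:1](C)[N:7]=[C:6](C(C)(C)C)[CH2:9]1`, makes C6-C9 and N1-C5, and the selenium-bearing carbon ends up bonded to nitrogen: this is the substituted carbon at nitrogen path. The other way, drawn as `CC(C)(C)[C:6]#[N+:7][N-:1]C.C[Se][CH:5]=[CH2:9]>>C[Se][C@@H:5]1[C:6](C(C)(C)C)=[N:7][N:1](C)[CH2:9]1`, makes C6-C5 and N1-C9, and the selenium-bearing carbon ends up bonded to carbon: this is the substituted carbon at carbon path. The products, `C[Se][C@H]1CC(C(C)(C)C)=NN1C` and `C[Se][C@H]1CN(C)N=C1C(C)(C)C`, each hold a five-membered ring.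

What could tell the two apart from the structures alone? The forecaster reasoned that the methylseleno group would put the larger coefficient of the occupied alkene orbital on C9. It reasoned that C6 would carry the larger coefficient on the other molecule, and it judged that C6 should pair with C9 and N1 with C5. The forecaster thought that a tert-butyl group on C6 meeting selenium on C5 would bring the two groups into close contact, while the methyl group on N1 should cost little at C5. The forecaster expected that the substituted carbon at nitrogen path would have the lower barrier.

Unless something else is named, barriers are counted from the separated molecules and given in electronic energy, in the gas phase, at ωB97M-V/def2-TZVP//B3LYP-D3(BJ)/def2-SVP. The blind forecast that the substituted carbon at nitrogen path would have the lower barrier does not hold: the barrier in electronic energy above the separated molecules at ωB97M-V/def2-TZVP//B3LYP-D3(BJ)/def2-SVP in the gas phase on the substituted carbon at nitrogen path, 5.8 kcal/mol, and that on the substituted carbon at carbon path, 5.1 kcal/mol, are about the same.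

What lies behind those two barriers? At each transition state the reacting atoms form a ring of five atoms, and the next thing to ask is how close they stand. On the substituted carbon at nitrogen path the optimised structure has 2.33 Å for C6-C9 and 2.48 Å for N1-C5 at the transition state of the substituted carbon at nitrogen path. The other path has 2.36 Å for C6-C5 and 2.32 Å for N1-C9 at the transition state of the substituted carbon at carbon path.

Progress and charge need a definition before they are used: the bond orders are of Wiberg's kind, in the IAO basis and the charges are IAO charges, at B3LYP-D3(BJ)/def2-SVP. The transition state is early in both paths. Is one forming bond out in front on the substituted carbon at carbon path? N1-C9 and C6-C5 are about equally far along at the transition state of the substituted carbon at carbon path.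

Where does the charge sit on the two alkene carbons? The transition state of the substituted carbon at nitrogen path has a charge of -0.27 e on C5 at the transition state of the substituted carbon at nitrogen path and a charge of -0.30 e on C9. The transition state of the other path has a charge of -0.29 e on C5 at the transition state of the substituted carbon at carbon path and a charge of -0.28 e on C9. For the other reactant, the two paths are about the same in the charge on C6 and the charge on N1, all at the transition state.

With the geometry in hand, how wide is the gap between the barriers? The barrier in electronic energy above the separated molecules at ωB97M-V/def2-TZVP//B3LYP-D3(BJ)/def2-SVP in the gas phase of the substituted carbon at carbon path and that of the substituted carbon at nitrogen path lie 0.7 kcal/mol apart, which counts as about the same. What may be said of the two paths on this gap? The substituted carbon at carbon path and the substituted carbon at nitrogen path lie too close to name a winner.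

And how do the two products stand in energy? The reaction energy in electronic energy between the separate, relaxed molecules of the two sides at ωB97M-V/def2-TZVP//B3LYP-D3(BJ)/def2-SVP in the gas phase on the substituted carbon at nitrogen path, -71.9 kcal/mol, and that on the substituted carbon at carbon path, -72.0 kcal/mol, are about the same.

A sceptic asks for one more comparison of the two barriers. The barrier in electronic energy above the separated molecules at B3LYP-D3(BJ)/def2-SVP in the gas phase on the substituted carbon at nitrogen path, 2.0 kcal/mol, and that on the substituted carbon at carbon path, 1.1 kcal/mol, are about the same.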